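Put yourself in the forecaster's seat. What could it see? The two drawn structures, the list of bonds that change, the level and the medium. What could it not see? Any number from the calculation.

Start, as it did, with the structures. The reactant is `CCC/[C:2](=[CH:1]/[CH:6]=[CH2:9])[CH:4]=[CH2:3]`, an open chain with three double bonds in a row and a propyl group on C2. The product is `CCC[C:2]1=[CH:4][CH2:3][CH2:9][CH:6]=[CH:1]1`, a six-membered ring that still carries the propyl group on C2. You can read the bookkeeping straight off the drawings. C9-C3 forms, and that closes the ring. C6-C1 rises to a double bond, and C2-C4 rises to a double bond. C9-C6 drops to a single bond, C1-C2 drops to a single bond, and C4-C3 drops to a single bond. C9 and C3 are both methylene ends of the chain, and each bears only hydrogen atoms besides its chain neighbour.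

How did the forecast run from there? The forecaster reasoned that the two ends that must meet carry no substituents, so nothing at those carbons should stand in the way of closure. It thought that the propyl group on C2 would take no direct part in the bond making. The forecaster expected only a mild electronic effect from it, and perhaps a small bias toward the arrangement of the chain that can close. The barrier should therefore lie near that of the parent triene closure, the forecaster argued, with an entropy price expected for gathering the chain. For the saddle point, the forecaster pictured a closure in which the new bond would be only partly made while the other five bonds would shift around the ring. The new bond should therefore still be long there, and the forecaster judged that the transition state would be central.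

Now to the calculation, one thing after the other. What does the saddle point look like? The optimised structure has a single imaginary frequency of 567i cm-1 and a C9-C3 distance of 2.27 Å at the transition state. On that length: the forecast of 2.12 Å for C9-C3 came out 0.15 Å too short, which counts as a hit. For scale, the closed ring shows a C9-C3 distance of 1.53 Å at the product end of the path.

How far have the bonds come? One convention before you read on: by bond order is meant the Wiberg bond order in the IAO basis, by charge the IAO charge, at B3LYP-D3(BJ)/def2-SVP. The calculation finds a C9-C3 bond order of 0.42 at the transition state, and C9-C3 stands at 40% of its change in bond order. Around the carbon chain you meet a C6-C1 bond order of 1.43 and a C2-C4 bond order of 1.39. Next come a C9-C6 bond order of 1.48, a C1-C2 bond order of 1.40 and a C4-C3 bond order of 1.49. As for the course of the path, the path has a single stage. Where on that path does the saddle point stand? The blind forecast that the transition state would be central holds: the transition state is central.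

That leaves the energies, and they need a convention too: the level is PBE0-D3(BJ)/def2-TZVP//B3LYP-D3(BJ)/def2-SVP in the gas phase and the energies are given in free energy (harmonic, 1 M), unless something else is named; a barrier is counted from the reactant at its lowest located minimum. Ring closure comes with a -18.4 kcal/mol reaction energy in free energy (harmonic, 1 M) between the separate, relaxed molecules of the two sides at PBE0-D3(BJ)/def2-TZVP//B3LYP-D3(BJ)/def2-SVP in the gas phase. How high is the climb? The computed answer is a 27.0 kcal/mol barrier in free energy (harmonic, 1 M) above the reactant at its lowest located minimum at PBE0-D3(BJ)/def2-TZVP//B3LYP-D3(BJ)/def2-SVP in the gas phase. The blind forecast of 28.0 kcal/mol for the barrier in free energy (harmonic, 1 M) above the reactant at its lowest located minimum at PBE0-D3(BJ)/def2-TZVP//B3LYP-D3(BJ)/def2-SVP in the gas phase came out 1.0 kcal/mol too high, which counts as a hit.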